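A methyl group stands on each of two reacting carbons, and a cyclobutyl group on a third, in `C[C:5]#[N+:9][CH2-:8].C/[CH:2]=[CH:4]\C1CCC1>>C[C:5]1=[N:9][CH2:8][C@@H:4](C2CCC2)[C@H:2]1C`. On the left, C5 bears its methyl group and a triple bond to N9, which carries a formal positive charge; N9 is joined to C8, a methylene end with a formal negative charge. In the alkene, C2 bears the other methyl group, C4 bears the cyclobutyl group, and C2-C4 is the double bond. The step drawn here, read from left to right, is a 1,3-dipolar cycloaddition of a nitrile ylide to an alkene. Two bonds form, C5-C2 and C8-C4, and C2-C4 drops to a single bond. C5, N9, C8, C4 and C2 then make up the five-membered ring of the product, in which C5 keeps its methyl group and is doubly bonded to N9, and the formal charges are gone.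

The saddle point and the minima on both sides of it were optimised at B3LYP-D3(BJ)/def2-SVP in the gas phase. Every other level named below is a single point on those structures. How high is the barrier at each level? What does each level give for the reaction energy? And how far does each barrier lie from the one at the level of the optimisation?

Unless something else is named, barriers are counted from the separated molecules and given in electronic energy, in the gas phase, at B3LYP-D3(BJ)/def2-SVP. The starting reference is a barrier that comes to 4.9 kcal/mol in electronic energy above the separated molecules at B3LYP-D3(BJ)/def2-SVP in the gas phase. The first single point on these structures shows a barrier that comes to 13.0 kcal/mol in electronic energy above the separated molecules at B3LYP/def2-SVP//B3LYP-D3(BJ)/def2-SVP in the gas phase. A change of basis set brings a barrier that comes to 12.0 kcal/mol in electronic energy above the separated molecules at B3LYP/6-31G(d)//B3LYP-D3(BJ)/def2-SVP in the gas phase. The third single point yields a barrier that comes to 4.1 kcal/mol in electronic energy above the separated molecules at PBE0-D3(BJ)/def2-SVP//B3LYP-D3(BJ)/def2-SVP in the gas phase. The fourth comes with a barrier that comes to 6.7 kcal/mol in electronic energy above the separated molecules at M06-2X/6-311+G(d,p)//B3LYP-D3(BJ)/def2-SVP in the gas phase. The series closes on a barrier that comes to 7.6 kcal/mol in electronic energy above the separated molecules at ωB97X-D/6-311+G(d,p)//B3LYP-D3(BJ)/def2-SVP in the gas phase.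

The two ends of the step carry energies as well, and the same sequence of levels applies. The level of the optimisation yields a reaction energy of -70.3 kcal/mol in electronic energy between the separate, relaxed molecules of the two sides at B3LYP-D3(BJ)/def2-SVP in the gas phase. The first single point shows a reaction energy of -61.7 kcal/mol in electronic energy between the separate, relaxed molecules of the two sides at B3LYP/def2-SVP//B3LYP-D3(BJ)/def2-SVP in the gas phase. The change of basis set brings a reaction energy of -65.2 kcal/mol in electronic energy between the separate, relaxed molecules of the two sides at B3LYP/6-31G(d)//B3LYP-D3(BJ)/def2-SVP in the gas phase. The third single point yields a reaction energy of -80.4 kcal/mol in electronic energy between the separate, relaxed molecules of the two sides at PBE0-D3(BJ)/def2-SVP//B3LYP-D3(BJ)/def2-SVP in the gas phase. The fourth comes with a reaction energy of -76.4 kcal/mol in electronic energy between the separate, relaxed molecules of the two sides at M06-2X/6-311+G(d,p)//B3LYP-D3(BJ)/def2-SVP in the gas phase. The last gives a reaction energy of -78.4 kcal/mol in electronic energy between the separate, relaxed molecules of the two sides at ωB97X-D/6-311+G(d,p)//B3LYP-D3(BJ)/def2-SVP in the gas phase.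

Each barrier can now be set beside the one at the level of the optimisation, in the same sequence. For the first single point, set against B3LYP-D3(BJ)/def2-SVP, B3LYP/def2-SVP//B3LYP-D3(BJ)/def2-SVP raises the barrier, counted from the separated molecules, by 8.1 kcal/mol; both barriers are in electronic energy in the gas phase. For the change of basis set, set against B3LYP-D3(BJ)/def2-SVP, B3LYP/6-31G(d)//B3LYP-D3(BJ)/def2-SVP raises the barrier, counted from the separated molecules, by 7.1 kcal/mol (this shift includes the effect of dropping the dispersion correction); both barriers are in electronic energy in the gas phase. For the third single point, set against B3LYP-D3(BJ)/def2-SVP, PBE0-D3(BJ)/def2-SVP//B3LYP-D3(BJ)/def2-SVP moves the barrier, counted from the separated molecules, by 0.8 kcal/mol: the two values count as about the same; both barriers are in electronic energy in the gas phase. For the fourth, set against B3LYP-D3(BJ)/def2-SVP, M06-2X/6-311+G(d,p)//B3LYP-D3(BJ)/def2-SVP raises the barrier, counted from the separated molecules, by 1.8 kcal/mol; both barriers are in electronic energy in the gas phase. For the last, set against B3LYP-D3(BJ)/def2-SVP, ωB97X-D/6-311+G(d,p)//B3LYP-D3(BJ)/def2-SVP raises the barrier, counted from the separated molecules, by 2.7 kcal/mol; both barriers are in electronic energy in the gas phase.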